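Student: If a paper quotes a barrier for this rearrangement, how much does the number depend on the level it was obtained at?

Tutor: Let us start with the molecule itself, `CNC(=O)/[CH:2]=[CH:5]/[CH2:4][CH2:9]/[CH:6]=[CH:3]/C`. It is an open chain with two carbon-carbon double bonds. One of them, C5-C2, has the N-methyl amide group on C2. The other, C3-C6, carries a methyl group on C3. Between the two double bonds lie the two methylene carbons C4 and C9, joined by a single bond.

Now compare that with the product, `CNC(=O)[C@H:2]([C@@H:3](C)[CH:6]=[CH2:9])[CH:5]=[CH2:4]`. C2 and C3 are joined there, so C3-C2 forms. C4 and C9 have become the ends of two separate vinyl groups, so C9-C4 breaks. The double bonds move along: C6-C9 rises to a double bond, and C4-C5 rises to a double bond. C3-C6 drops to a single bond, and C5-C2 drops to a single bond. C2 keeps its amide group and C3 its methyl group, and both are stereocentres in the product.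

Follow the atoms round: C2, C5, C4, C9, C6, C3, and back to C2. At the saddle point the reacting atoms form a ring of six atoms, and the optimised structure is a chair, with the amide carbonyl group s-cis to the reacting C5-C2 double bond.

Your question needs a convention for the energies, which is this: the level is B3LYP-D3(BJ)/def2-SVP in the gas phase and the energies are given in electronic energy, unless something else is named; a barrier is counted from the reactant at its lowest located minimum. The saddle point and the minima on both sides were optimised at that level, and each other level is a single point on those geometries.

What does another basis set with the same functional do to the barrier? What does another functional with the same basis set do?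

Take the basis sets in turn. For the Pople-type basis, in electronic energy in the gas phase, the change from B3LYP-D3(BJ)/def2-SVP to B3LYP-D3(BJ)/6-31G(d)//B3LYP-D3(BJ)/def2-SVP moves the barrier, counted from the reactant at its lowest located minimum, by 0.0 kcal/mol, which counts as about the same. For the triple-zeta basis, in electronic energy in the gas phase, the change from B3LYP-D3(BJ)/def2-SVP to B3LYP-D3(BJ)/def2-TZVP//B3LYP-D3(BJ)/def2-SVP moves the barrier, counted from the reactant at its lowest located minimum, by 0.2 kcal/mol, which counts as about the same. Then comes the other functional: in electronic energy in the gas phase, the change from B3LYP-D3(BJ)/def2-SVP to PBE0-D3(BJ)/def2-SVP//B3LYP-D3(BJ)/def2-SVP raises the barrier, counted from the reactant at its lowest located minimum, by 2.7 kcal/mol.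

With the shifts in hand, how high is the barrier at each of these levels? In the same order of levels, on the geometries optimised at B3LYP-D3(BJ)/def2-SVP, the saddle point's and those of the minima on both sides, the barrier in electronic energy above the reactant at its lowest located minimum in the gas phase comes to 32.1 kcal/mol at B3LYP-D3(BJ)/def2-SVP, 32.0 kcal/mol at B3LYP-D3(BJ)/6-31G(d), 32.3 kcal/mol at B3LYP-D3(BJ)/def2-TZVP and 34.8 kcal/mol at PBE0-D3(BJ)/def2-SVP.

There remains the energy of the product relative to the reactant. At the geometry's own level the calculation finds a reaction energy in electronic energy between the separate, relaxed molecules of the two sides at B3LYP-D3(BJ)/def2-SVP in the gas phase that comes to 4.1 kcal/mol. The first single point yields a reaction energy in electronic energy between the separate, relaxed molecules of the two sides at B3LYP-D3(BJ)/6-31G(d)//B3LYP-D3(BJ)/def2-SVP in the gas phase that comes to 4.6 kcal/mol. The second comes out with a reaction energy in electronic energy between the separate, relaxed molecules of the two sides at B3LYP-D3(BJ)/def2-TZVP//B3LYP-D3(BJ)/def2-SVP in the gas phase that comes to 4.9 kcal/mol. For the remaining level the computed value is a reaction energy in electronic energy between the separate, relaxed molecules of the two sides at PBE0-D3(BJ)/def2-SVP//B3LYP-D3(BJ)/def2-SVP in the gas phase that comes to 4.2 kcal/mol.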